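Let's start with the bonds that have to be made and broken, and for that you need the reaction as drawn: `Fc1ccccc1[C:9]#[N+:4][S-:2].NC(=O)[CH:8]=[CH2:1]>>NC(=O)[C@H:8]1[C:9](c2ccccc2F)=[N:4][S:2][CH2:1]1`. What has to form? C9-C8 forms and S2-C1 forms, and those are the two new bonds of this step. What has to break? As drawn, nothing breaks outright. Instead, C9-N4 drops to a double bond and C8-C1 drops to a single bond.

Now look at the two partners. On the left you have a nitrile sulfide, with the chain running from C9 to N4 to S2. C9 carries a benzene ring with fluorine in the ortho position, N4 bears a formal positive charge and S2 a formal negative one. The other partner is acrylamide: C8 carries the primary amide group and C1 is the methylene end of the alkene.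

Which end joins which? Read the product. C9, the carbon with the fluorophenyl ring, is tied to C8, the carbon with the amide group, and S2 is tied to the methylene carbon C1. The product has a five-membered ring. Walk round it and you pass C8, C9, N4, S2, C1, and come back to C8. The formal charges are gone: N4 is an imine nitrogen, double-bonded to C9 and singly bonded to S2, and S2 stands between N4 and C1. C8 now carries a hydrogen, the amide group, C9 and C1, and it is a stereocentre as drawn. Does any bond change inside the fluorophenyl ring or the amide group? No, both come through the step as they went in.

Between these two ends stands one saddle point, and there the calculation has the amide carbonyl group s-trans to the reacting C8-C1 double bond. How high is the pass?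

Energies are electronic, at B3LYP-D3(BJ)/def2-SVP; the barrier is counted from the complex of the two partners; each number in a solvent rests on single points at the gas-phase geometries and is set against the gas phase; 0.5 kcal/mol or less counts as about the same. The calculation gives this step a barrier of 11.4 kcal/mol in the gas phase. In acetonitrile the conductor-like model lowers the barrier by 0.2 kcal/mol and SMD raises it by 0.1 kcal/mol: both count as about the same as in the gas phase. In toluene the conductor-like model lowers the barrier by 0.1 kcal/mol and SMD raises it by 0.5 kcal/mol: both count as about the same as in the gas phase. Between the two solvents in the conductor-like model the barrier differs by 0.1 kcal/mol, which counts as about the same. The charges are IAO charges. The labelled atoms are C9, N4 and S2 of the nitrile sulfide and C8 and C1 of the alkene: C9-C8 and S2-C1 form between them, C9-N4 drops to a double bond and C8-C1 drops to a single bond. At the transition state the labelled atoms bear about as much charge, signs aside, as at the reactant end of the path. Take 100 steps computed alike whose labelled atoms bear about as much charge, signs aside, at the transition state: acetonitrile in the conductor-like model lowers the barrier in 48 of them, leaves it about the same in 35 and raises it in 17; this step is among the 35 with about the same barrier; in SMD acetonitrile leaves this step's barrier about the same.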